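`Br[c:4]1[n:3][n:10][cH:5][n:8][n:6]1.[CH:11]#[CH:9]`

Start with what sits on the reacting atoms. C4 carries the bromine and C5 carries a hydrogen. Each has two ring nitrogens as neighbours: N3 and N6 on C4, N10 and N8 on C5. In the other molecule, C9 and C11 each carry one hydrogen and are joined by a triple bond.

The step as drawn is `Br[c:4]1[n:3][n:10][cH:5][n:8][n:6]1.[CH:11]#[CH:9]>>Br[C@@:4]12[N:3]=[N:10][C@@H:5]([N:8]=[N:6]1)[CH:9]=[CH:11]2`.

Reading across the arrow, C4-C11 and C5-C9 form as new bonds. C11-C9 goes from triple to double. N3-N10 and N6-N8 rise to double bonds, while C4-N3, C4-N6, N8-C5 and N10-C5 drop to single bonds. C4 and C5 become the bridgehead carbons of the product, linked by three bridges: N3 and N10, N6 and N8, C11 and C9.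

The step drawn here, read from left to right, is a Diels-Alder reaction of an azine with an alkyne.

The forecaster reasoned that the bromine on C4 should lower the ring's empty orbital and ease the approach. The forecaster judged acetylene a poor partner for this ring. The forecaster expected the ring's lost stabilization to be paid for in the transition state. For the reaction energy, the forecaster reasoned that two strong carbon-carbon sigma bonds should replace two pi bonds. The forecaster expected the lost ring stabilization and the price of the bicyclic cage to reduce that gain. The net step should still be clearly exothermic.

Here the level is ωB97M-V/def2-TZVP//B3LYP-D3(BJ)/def2-SVP in the gas phase, energies are told in electronic energy and a barrier is measured from the separated molecules, save where something else is named.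

For the saddle point, the calculation gives a 17.2 kcal/mol barrier at ωB97M-V/def2-TZVP//B3LYP-D3(BJ)/def2-SVP in the gas phase, in electronic energy, above the separated molecules.

The blind forecast of 18.0 kcal/mol for the barrier in electronic energy above the separated molecules at ωB97M-V/def2-TZVP//B3LYP-D3(BJ)/def2-SVP in the gas phase came out 0.8 kcal/mol too high, which counts as a hit.

Now the ladder of energy kinds, one rung at a time. The next correction brings an 18.4 kcal/mol barrier at ωB97M-V/def2-TZVP//B3LYP-D3(BJ)/def2-SVP in the gas phase, in electronic energy with zero-point energy, above the separated molecules. For comparison, at B3LYP-D3(BJ)/def2-SVP in the gas phase, electronic energy with zero-point energy in place of electronic energy raises the barrier, counted from the separated molecules, by 1.2 kcal/mol.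

Enthalpy comes next, with a 17.2 kcal/mol barrier at ωB97M-V/def2-TZVP//B3LYP-D3(BJ)/def2-SVP in the gas phase, in enthalpy, above the separated molecules. At B3LYP-D3(BJ)/def2-SVP in the gas phase, enthalpy in place of electronic energy moves the barrier, counted from the separated molecules, by 0.0 kcal/mol: the two values count as about the same.

Then free energy, where the calculation arrives at a 28.7 kcal/mol barrier at ωB97M-V/def2-TZVP//B3LYP-D3(BJ)/def2-SVP in the gas phase, in free energy (harmonic, 1 atm), above the separated molecules. At B3LYP-D3(BJ)/def2-SVP in the gas phase, free energy (harmonic, 1 atm) in place of electronic energy raises the barrier, counted from the separated molecules, by 11.5 kcal/mol.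

In the next treatment each vibration's entropy lies between that of a harmonic oscillator and that of a free rotor, the softer the vibration the closer to the rotor, and the remaining terms stay harmonic. That treatment leaves us with a 28.7 kcal/mol barrier at ωB97M-V/def2-TZVP//B3LYP-D3(BJ)/def2-SVP in the gas phase, in free energy (low modes after Grimme, 1 atm), above the separated molecules.

The standard state is the last item on the ladder. The harmonic treatment gives a 26.8 kcal/mol barrier at ωB97M-V/def2-TZVP//B3LYP-D3(BJ)/def2-SVP in the gas phase, in free energy (harmonic, 1 M), above the separated molecules. The Grimme treatment gives a 26.8 kcal/mol barrier at ωB97M-V/def2-TZVP//B3LYP-D3(BJ)/def2-SVP in the gas phase, in free energy (low modes after Grimme, 1 M), above the separated molecules. At B3LYP-D3(BJ)/def2-SVP in the gas phase, free energy (harmonic, 1 M) in place of electronic energy raises the barrier, counted from the separated molecules, by 9.6 kcal/mol.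

Last, where the step leads. The path closes with a -37.6 kcal/mol reaction energy at ωB97M-V/def2-TZVP//B3LYP-D3(BJ)/def2-SVP in the gas phase, in electronic energy, between the minima at the two ends of the path. Beside it stands a -36.8 kcal/mol reaction energy at B3LYP-D3(BJ)/def2-SVP in the gas phase, in electronic energy, between the minima at the two ends of the path. The final figure is a -41.5 kcal/mol reaction energy at ωB97M-V/def2-TZVP//B3LYP-D3(BJ)/def2-SVP in the gas phase, in electronic energy, between the separate, relaxed molecules of the two sides.

The blind forecast of -32.0 kcal/mol for the reaction energy in electronic energy between the separate, relaxed molecules of the two sides at ωB97M-V/def2-TZVP//B3LYP-D3(BJ)/def2-SVP in the gas phase came out 9.5 kcal/mol too high.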